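Bonds to sort out in `COC(OC)/[C:5](C)=[S+:7]/[O-:9].FC(F)(F)[C:4]#[CH:1]>>COC(OC)[C@:5]1(C)[S:7][O:9][CH:1]=[C:4]1C(F)(F)F`: C5-C4 and O9-C1 form, C5-S7 drops to a single bond, C4-C1 drops to a double bond.

Start with the left partner, `COC(OC)/[C:5](C)=[S+:7]/[O-:9]`. C5 is double-bonded to S7 and S7 is single-bonded to O9, with a formal plus charge on S7 and a formal minus charge on O9. C5 also carries a methyl group and a dimethoxymethyl group, whose carbon holds two methoxy groups and one hydrogen. The right partner, `[CH:1]#[C:4]C(F)(F)F`, is a terminal alkyne: C1 carries the hydrogen, C4 carries the trifluoromethyl group, and C4-C1 is the triple bond.

Now read the connections. The three-atom unit has C5 and O9 as its ends, the triple bond has C4 and C1 as its ends, and the ends of one get tied to the ends of the other. C5 bonds to C4, the carbon with the trifluoromethyl group. O9 bonds to C1, the carbon with the hydrogen. That gives `COC(OC)[C@:5]1(C)[S:7][O:9][CH:1]=[C:4]1C(F)(F)F`, a five-membered ring that runs C5, S7, O9, C1, C4 and back to C5. In it S7 is neutral as drawn, with single bonds to C5 and O9, and both formal charges are gone. C1 and C4 share a double bond, with the hydrogen on C1 and the trifluoromethyl group on C4. C5 now has four different groups on it: S7, C4, the methyl group and the dimethoxymethyl group. It is a stereocentre, drawn as one configuration.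

At the saddle point of this step the reacting atoms form a ring of five atoms: C5, S7, O9, C1 and C4. How high is that saddle point?

Each number in a solvent rests on single points at the gas-phase geometries, in electronic energy at B3LYP-D3(BJ)/def2-SVP, and is set against the gas phase; the barrier is counted from the complex of the two partners; up to 0.5 kcal/mol counts as about the same. Computed, this step has a barrier of 18.2 kcal/mol in the gas phase. For acetonitrile, the conductor-like model raises the barrier by 0.9 kcal/mol; SMD raises it by 0.6 kcal/mol. For toluene, the conductor-like model raises the barrier by 0.5 kcal/mol; SMD raises it by 0.3 kcal/mol: both count as about the same as in the gas phase. In the conductor-like model the barrier comes out about the same in acetonitrile and in toluene: 0.4 kcal/mol apart. Charges are IAO charges.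

The labelled atoms are the five drawn with labels, C5, S7, O9, C1 and C4: at them C5-C4 and O9-C1 form, C5-S7 drops to a single bond, C4-C1 drops to a double bond, and S7-O9 is drawn single on both sides. The labelled atoms bear 0.40 e less charge, whatever its sign, at the transition state than at the reactant end of the path. Take 100 steps computed alike whose labelled atoms bear over 0.10 e less charge, signs aside, at the transition state: acetonitrile in the conductor-like model lowers the barrier in 31 of them, leaves it about the same in 36 and raises it in 33; this step is among the 33 with the higher barrier; in SMD acetonitrile raises this step's barrier. The def2-SVP basis is too small for the bonds of oxidised sulfur. With the geometries unchanged, a better level, ωB97M-V/def2-TZVP, gives this step a gas-phase barrier of 25.7 kcal/mol.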